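`Clc1ccc([N:3]=[N+:5]=[N-:1])cc1.C[C:2]#[C:7]Br>>C[c:2]1[n:1][n:5][n:3](-c2ccc(Cl)cc2)[c:7]1Br`

`CC(C)(C)[N:3]=[N+:5]=[N-:1].C[C:2]#[C:7]Br>>CC(C)(C)[n:3]1[n:5][n:1][c:2](C)[c:7]1Br`

The two reactions shown share their class: either one, taken from left to right as drawn, is a 1,3-dipolar cycloaddition of an azide to an alkyne.

The single change between the two structures is the group on N3: a 4-chlorophenyl group in the 4-chlorophenyl member, a tert-butyl group in the tert-butyl member. On the left-hand side of each reaction stand two molecules: an organic azide with the nitrogen chain N3, N5, N1, and an alkyne whose triple bond joins C2, which bears a methyl group, to C7, which bears a bromine atom. The right-hand side holds one molecule, a five-membered triazole ring with the atoms N3, N5, N1, C2 and C7 in that order, closed by a bond from C7 to N3. Two bonds are new there in both members, N3-C7 and N1-C2. What is gone is the triple bond C7-C2, now a ring bond, and the drawn double bonds N3-N5 and N5-N1, now ring bonds as well, along with the formal charges on N5 and N1. The changed group sits directly on N3, an atom whose bonds change, on both sides: on the azide chain at the left, on the ring at the right. The chlorine atom of the 4-chlorophenyl group lies on the ring carbon opposite the one bound to N3.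

Right-hand side less left-hand side, taken between the separate, relaxed molecules of the two sides: that is either member's reaction energy; at neither level is a structure relaxed again: reactants and products stand as optimised at B3LYP-D3(BJ)/def2-SVP; two reaction energies within 1.0 kcal/mol of each other are too close to call; otherwise the more negative one is named as the lower; only the level changes; the reaction energies stay electronic and in the gas phase. At B3LYP-D3(BJ)/def2-SVP the 4-chlorophenyl member shows a reaction energy of -70.8 kcal/mol, the tert-butyl member one of -73.3 kcal/mol; the difference comes to 2.5 kcal/mol, and the lower value belongs to the tert-butyl member. At B3LYP-D3(BJ)/def2-TZVP the reaction energy of the 4-chlorophenyl member is -64.2 kcal/mol and that of the tert-butyl member -65.6 kcal/mol: a difference of 1.4 kcal/mol, and the tert-butyl member lies lower. The difference, the tert-butyl member's reaction energy less the 4-chlorophenyl member's, is what a formal exchange would cost or give: the tert-butyl member's reaction forwards together with the 4-chlorophenyl member's backwards. The shifts from B3LYP-D3(BJ)/def2-SVP to B3LYP-D3(BJ)/def2-TZVP are +6.6 kcal/mol (the 4-chlorophenyl member) and +7.7 kcal/mol (the tert-butyl member); that takes the difference from -2.5 kcal/mol to -1.4 kcal/mol: a change of 1.1 kcal/mol. From 327 reactions of this class 420 pairs were formed and counted: by size, reaction energies shift by 8.3 kcal/mol in the median and differences change by 0.5 kcal/mol; eight in ten differences change by no more than 0.9 kcal/mol; a lower member is named at B3LYP-D3(BJ)/def2-SVP in 264 pairs; at B3LYP-D3(BJ)/def2-TZVP that member stays lower in 236, gives way in none, and the call is too close in 28; this pair is part of that count. If the pair is a new one of this class, take the difference as it stands at B3LYP-D3(BJ)/def2-SVP and use that value at B3LYP-D3(BJ)/def2-TZVP: eight pairs out of ten stay within 0.9 kcal/mol; of the 264 ranked pairs the ranking survives in 236; for a single reaction energy the median shift is 8.3 kcal/mol, two times the difference's 0.5 kcal/mol or more; what is measured is the change of level, not the error of either level. This pair's own difference changes by 1.1 kcal/mol between the two settings, outside the rule's 0.9 kcal/mol; the tert-butyl member stays the lower member, at B3LYP-D3(BJ)/def2-SVP and at B3LYP-D3(BJ)/def2-TZVP.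

How often such an estimate holds was counted on some computed cases of the class; for further cases it may hold less often.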